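Notes to self on one fragmentation step. What the forecaster could see: the structures, the list of bonds that change, and the method to be used. What it had no access to: any number from the calculation.

The reactant is `C=[CH:6][C:8](C)(C)[CH2:4][NH:9]C`. C8 is the quaternary carbon with two methyl groups; it is bonded to the vinyl carbon C6 and to the methylene carbon C4, and C4 is bonded to the nitrogen N9. The products are `C[C:8](C)=[CH2:4]` and `C=[CH:6][NH:9]C`. Reading one side against the other: N9-C6 forms, C8-C6 breaks, C4-N9 breaks, and C8-C4 rises to a double bond. The reacting atoms C6, C8, C4 and N9 form a ring of four atoms at the transition state.

Now the forecast. The forecaster reasoned that a four-centre exchange of four electrons is orbitally disfavoured, so the barrier should be very high. It reasoned that no allylic or wider cyclic arrangement would be at hand that could ease the electron flow. The two methyl groups on C8 were expected to stabilise positive or radical character there, and the nitrogen lone pair was expected to feed into C6. The forecaster thought that this polar help would lower the barrier somewhat, but that it could not make the barrier low in the gas phase. For the geometry, the forecaster expected the breaking carbon-nitrogen bond to be clearly stretched. The breaking carbon-carbon bond should be stretched somewhat further, the forecaster argued, since it would carry more of the charge separation and would start out longer. Bond breaking and bond forming were thought to be roughly balanced, so the transition state should sit centrally.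

On to the calculation, geometry to begin with. The optimised reactant has C8-C6 measuring 1.51 Å at the reactant end of the path, and the saddle point has C8-C6 measuring 2.13 Å at the transition state. The forecast of 2.25 Å for C8-C6 came out 0.12 Å too long, which counts as a hit. The carbon-nitrogen bond starts with C4-N9 measuring 1.45 Å at the reactant end of the path and reaches C4-N9 measuring 1.69 Å at the transition state. For this length, the forecast of 2.05 Å for C4-N9 came out 0.36 Å too long. The new bond shows N9-C6 measuring 1.51 Å, against N9-C6 measuring 1.38 Å at the product end of the path.

How far has each bond come? A note on definitions: the bond orders are of Wiberg's kind, in the IAO basis and the charges are IAO charges, at B3LYP-D3(BJ)/def2-SVP. By that count, N9-C6 has made 75% of its change in bond order at the transition state, C8-C6 has made 63% of its change in bond order, and C4-N9 has made 34% of its change in bond order. On this measure, bond forming runs ahead of bond breaking, where the forecaster had expected a rough balance. Over the set, the three forming and breaking bonds have made 57% of their change in bond order on average. On where the saddle point lies: the blind forecast that the transition state would be central holds: the transition state is central.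

The vibration at the saddle point is a single imaginary frequency of 521i cm-1. Within it, C4-N9 makes up 60% of the stretching of the three forming and breaking bonds in the imaginary mode, and C8-C6 makes up 37% of the stretching of the three forming and breaking bonds in the imaginary mode.

Finally the energies. Convention for these notes: unless something else is named, an energy here is an electronic energy at ωB97M-V/def2-TZVP on geometries from B3LYP-D3(BJ)/def2-SVP in the gas phase, and a barrier is counted from the minimum at the reactant end of the path. The fragmentation comes with an 8.2 kcal/mol reaction energy in electronic energy between the minima at the two ends of the path at ωB97M-V/def2-TZVP//B3LYP-D3(BJ)/def2-SVP in the gas phase. For the climb, with the saddle point and the minima on both sides kept as optimised at B3LYP-D3(BJ)/def2-SVP, the barrier in electronic energy above the minimum at the reactant end of the path in the gas phase comes to 73.7 kcal/mol at B3LYP-D3(BJ)/def2-SVP, 77.3 kcal/mol at M06-2X/def2-TZVP and 78.7 kcal/mol at ωB97M-V/def2-TZVP. The blind forecast of 70.0 kcal/mol for the barrier in electronic energy above the minimum at the reactant end of the path at ωB97M-V/def2-TZVP//B3LYP-D3(BJ)/def2-SVP in the gas phase came out 8.7 kcal/mol too low.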